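`Cl[C:1]1=[CH:9][CH:6]=[CH:4]CC1.O=[N+]([O-])[C:2]#[C:7]C(F)(F)F`

Start with what hangs on the four carbons at the ends of the reacting units. In the ring diene, C1 carries the chlorine and is doubly bonded to C9, while C4, at the other end of the diene, carries a hydrogen and is joined to a ring methylene group. On the alkyne, C2 carries the nitro group and C7 carries the trifluoromethyl group. The reaction as drawn is `Cl[C:1]1=[CH:9][CH:6]=[CH:4]CC1.O=[N+]([O-])[C:2]#[C:7]C(F)(F)F>>O=[N+]([O-])[C:2]1=[C:7](C(F)(F)F)[C@@:1]2(Cl)CC[C@@H:4]1[CH:6]=[CH:9]2`. As drawn, from left to right, this step is a Diels-Alder reaction with an alkyne as the dienophile.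

Reading the product, C1-C7 forms, so the carbon with the chlorine meets the carbon with the trifluoromethyl group. C4-C2 forms as well, which puts the nitro carbon on C4. Inside the old diene, C1-C9 drops to a single bond, C6-C4 drops to a single bond, and C9-C6 rises to a double bond, while in the old alkyne C2-C7 drops to a double bond. At the saddle point the reacting atoms form a ring of six atoms.

The saddle point and the minima on both sides were optimised at B3LYP-D3(BJ)/def2-SVP, and every other level here is a single point on those geometries. How high is the barrier to this step? How far does that number differ from level to level? And how much energy does the step give up?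

Energies are given in electronic energy at B3LYP-D3(BJ)/def2-SVP in the gas phase and a barrier is counted from the separated molecules, unless something else is named. For the optimised saddle point, the calculation finds a 2.6 kcal/mol barrier at B3LYP-D3(BJ)/def2-SVP in the gas phase, in electronic energy, above the separated molecules. Now the other levels. The first single point comes out as a 9.5 kcal/mol barrier at M06-2X/def2-TZVP//B3LYP-D3(BJ)/def2-SVP in the gas phase, in electronic energy, above the separated molecules. The next one stands at a 9.5 kcal/mol barrier at ωB97M-V/def2-TZVP//B3LYP-D3(BJ)/def2-SVP in the gas phase, in electronic energy, above the separated molecules. The last of the three has a 9.2 kcal/mol barrier at ωB97X-D/6-311+G(d,p)//B3LYP-D3(BJ)/def2-SVP in the gas phase, in electronic energy, above the separated molecules.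

Now the whole step, from the separate molecules to the product. The optimised structures carry a reaction energy of -67.8 kcal/mol at B3LYP-D3(BJ)/def2-SVP in the gas phase, in electronic energy, between the separate, relaxed molecules of the two sides. The first single point has a reaction energy of -65.0 kcal/mol at M06-2X/def2-TZVP//B3LYP-D3(BJ)/def2-SVP in the gas phase, in electronic energy, between the separate, relaxed molecules of the two sides. The next one comes out at a reaction energy of -69.2 kcal/mol at ωB97M-V/def2-TZVP//B3LYP-D3(BJ)/def2-SVP in the gas phase, in electronic energy, between the separate, relaxed molecules of the two sides. The last stands at a reaction energy of -68.6 kcal/mol at ωB97X-D/6-311+G(d,p)//B3LYP-D3(BJ)/def2-SVP in the gas phase, in electronic energy, between the separate, relaxed molecules of the two sides.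

Back to the barrier, level by level, in the same order. In electronic energy in the gas phase, the change from B3LYP-D3(BJ)/def2-SVP to M06-2X/def2-TZVP//B3LYP-D3(BJ)/def2-SVP raises the barrier, counted from the separated molecules, by 6.9 kcal/mol. Next, in electronic energy in the gas phase, the change from B3LYP-D3(BJ)/def2-SVP to ωB97M-V/def2-TZVP//B3LYP-D3(BJ)/def2-SVP raises the barrier, counted from the separated molecules, by 6.9 kcal/mol. Finally, in electronic energy in the gas phase, the change from B3LYP-D3(BJ)/def2-SVP to ωB97X-D/6-311+G(d,p)//B3LYP-D3(BJ)/def2-SVP raises the barrier, counted from the separated molecules, by 6.6 kcal/mol.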